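`CN(C)C(=O)[N-:4]/[N+:7](C)=[N:2]/C.Cl[C:1]#[CH:6]>>CN(C)C(=O)[N:4]1[N:7](C)[N:2](C)[CH:6]=[C:1]1Cl`

`C/[N:2]=[N+:7](\C)[N-:4]C(=O)C(F)(F)F.Cl[C:1]#[CH:6]>>C[N:2]1[N:7](C)[N:4](C(=O)C(F)(F)F)[C:1](Cl)=[CH:6]1`

The pair shown is made of two reactions of a single class: from left to right as drawn, a 1,3-dipolar cycloaddition of an azimine to an alkyne each time.

The dimethylcarbamoyl member carries a dimethylcarbamoyl group on N4, the trifluoroacetyl member a trifluoroacetyl group there, and the drawings differ nowhere else. On the left-hand side of each reaction stand two molecules. One is an open-chain azimine with the nitrogen chain N2, N7, N4, a methyl group on N2 and another on N7, a double bond between N2 and N7, a formal positive charge on N7 and a formal negative charge on N4. The other is the alkyne, with chlorine on C1 and hydrogen on C6. On the right-hand side stands one neutral molecule with a ring of five atoms: N4, N7, N2, C6 and C1. Two bonds form in both reactions, N2-C6 and N4-C1. N2-N7 drops to a single bond, the triple bond C6-C1 drops to a double bond, and the two formal charges are gone. The changed group is bound through its carbonyl carbon to N4 on both sides, directly on an atom that takes up a new bond. On the right-hand side, that atom is the ring neighbour of C1. The two groups share the carbonyl carbon and part one atom beyond it: a dimethylamino nitrogen in one member, a trifluoromethyl carbon in the other.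

Only the level changes; the reaction energies stay electronic and in the gas phase; reactants and products keep the structures optimised at B3LYP-D3(BJ)/def2-SVP, at whichever level their energy is computed; reaction energies are ranked with their signs, the more negative being the lower, and not ranked at 1.0 kcal/mol or less apart; one definition serves both members: right-hand side less left-hand side, taken between the separate, relaxed molecules of the two sides.

At B3LYP-D3(BJ)/def2-SVP, -63.0 kcal/mol is computed as the reaction energy of the dimethylcarbamoyl member, -65.7 kcal/mol as that of the trifluoroacetyl member; the trifluoroacetyl member's reaction energy is the lower of the two, by 2.7 kcal/mol.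

The reaction energies at ωB97M-V/def2-TZVP are -62.8 kcal/mol (the dimethylcarbamoyl member) and -63.2 kcal/mol (the trifluoroacetyl member): too close to call, the difference being 0.4 kcal/mol.

On paper, the trifluoroacetyl member's reaction forwards and the dimethylcarbamoyl member's backwards add up to an exchange, whose energy is the trifluoroacetyl member's reaction energy less the dimethylcarbamoyl member's.

Putting ωB97M-V/def2-TZVP in place of B3LYP-D3(BJ)/def2-SVP shifts the dimethylcarbamoyl member's reaction energy by +0.2 kcal/mol and the trifluoroacetyl member's by +2.5 kcal/mol; the difference between the two changes by 2.3 kcal/mol, from -2.7 kcal/mol to -0.4 kcal/mol.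

For this class the count runs over 570 pairs, which draw on 377 reactions: 1.1 kcal/mol is the median size of a difference's change, 1.6 kcal/mol that of a reaction energy's shift; in eight pairs out of ten the change is 2.0 kcal/mol or less; a lower member can be named at B3LYP-D3(BJ)/def2-SVP in 447 pairs: at ωB97M-V/def2-TZVP the same member is lower in 417, the other in 1, and the call is too close in 29; that count includes this pair.

If the pair is a new one of this class, take the difference at ωB97M-V/def2-TZVP to be its value at B3LYP-D3(BJ)/def2-SVP: within 2.0 kcal/mol of that value eight times out of ten; the ranking is kept in 417 of 447 ranked pairs; single reaction energies are shifted more, but less than twice as much: 1.6 kcal/mol against 1.1 kcal/mol in the median; the counts compare one setting with the other and give no verdict on either level.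

In this pair the difference changes by 2.3 kcal/mol, outside the rule's 2.0 kcal/mol; and a ranking is possible at B3LYP-D3(BJ)/def2-SVP (the trifluoroacetyl member lower) but not at ωB97M-V/def2-TZVP.

How often such an estimate holds was counted on some computed cases of the class; for further cases it may hold less often.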